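Start with the groups flanking the moving bond, in `n1[cH:7][c:2](-[c:6]2[cH:4]ccc[c:1]2Br)[n:3]([CH3:5])c1NC(c1ccc(F)cc1)=O`, compound P, and in `c1(C(O)=O)c2c(c(c(c1O)O)C(C)C)c[c:16]([CH3:14])[c:12](-[c:18]1[c:13]([CH3:10])cc3c(c(O)c(c(C(=O)O)c3[cH:11]1)O)C(C)C)[cH:15]2`, compound Q. Next to the axis of compound P, C1 bears a bromine, C4 bears a hydrogen, N3 bears a methyl group and C7 bears a hydrogen. Of the four atoms beside the axis of compound Q, C16 bears a methyl group, C15 bears a hydrogen, C13 bears a methyl group and C11 bears a hydrogen. What the drawings share at this spot: a single bond between aromatic carbons, with a methyl group and hydrogens among the neighbours. What differs there: P joins an imidazole ring to a benzene ring and has a bromine on the benzene side, whereas Q joins two naphthalene units and has a methyl group on each. In each the step is the passage of two joined aromatic rings through a common plane. All my numbers for these notes come from a single route. The source of both energies and geometries is OrbMol v2, a neural network potential. Which atoms meet at the top in P? In the flat form of compound P N3 lines up with C4, and C7 with C1. How far does the bond turn on the way? The twist about C2-C6 of compound P moves from about 65° through 6° at the transition state to about 60°. Where N3 of compound P passes C4, the nearest approach is H5···H4 at 1.93 Å. Now the energy side of the notes. The measure is gas-phase electronic energy, from the starting minimum. The climb comes to a 10.4 kcal/mol barrier for compound P. Each barrier comes from one starting conformer only. End minus start of compound P is 0.9 kcal/mol, too little to call one the lower. The potential imitates ωB97M-V in def2-TZVPD. Over to the naphthalene pair, read in the same order. At the transition state C13 of compound Q faces C15 and C11 faces C16. At the transition state the dihedral angle C13-C18-C12-C16 of compound Q comes to 178°. At the transition state the twist of one ring against the other of compound Q comes to 1°; it is about 70° at the start and about 80° at the end. Where C13 of compound Q passes C15, H10···H15 closes to 1.87 Å at the saddle. On the edge where C11 of compound Q faces C16, the closest contact at the saddle point is H11···H14 at 1.88 Å. At the saddle point C18-C12 of compound Q comes to 1.52 Å; it is 1.49 Å at the start and 1.49 Å at the end. At the start the angle C18-C12-C16 of compound Q is 121°, at the saddle point 126°, at the end 120°. The calculation here gives a 16.5 kcal/mol barrier for compound Q. End minus start of compound Q is 0.1 kcal/mol, too little to call one the lower. From compound P to compound Q the barrier goes up by 6.1 kcal/mol. Now look at the outer rims of the drawings: P has a fluorobenzamide arm on its imidazole ring, and Q has carboxylic acid, hydroxyl and isopropyl groups on its naphthalene units. The molecules differ in more than the groups next to the axis. Last note for the file, on the paths themselves. Each molecule has a single computed transition state here, and others may exist.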